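In `COC(=O)[C:4]1=[CH:3][N:6](C)[C:7](=[O:9])[C:10]1=[O:8]>>COC(=O)[C:4](/[CH:3]=[N:6]/C)=[C:10]=[O:8].[C-:7]#[O+:9]` two bonds have to break, N6-C7 and C7-C10, and none has to form. As drawn, from left to right, this step is a loss of carbon monoxide from a pyrrole-2,3-dione to an imidoylketene.

Start with the left side. The ring has five atoms: N6, C3, C4, C10 and C7. C7 carries O9 and stands between N6 and C10, N6 carries a methyl group, and C4 carries the ester group. Cut both bonds and C7 leaves with O9 as carbon monoxide, and the ring is gone. What remains is an open chain. N6-C3 rises to a double bond, C4-C3 drops to a single bond, and C10-C4 rises to a double bond, while in the departing carbon monoxide C7-O9 rises to a triple bond. C10 ends up with double bonds to both C4 and O8.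

The saddle point and the minima on both sides were optimised at B3LYP-D3(BJ)/def2-SVP, and the other levels are single points on those geometries. A barrier is always a barrier at some level, and here there are three. How high is the climb to lose carbon monoxide from this ring? What does the reaction energy come to? How far does each number differ from one level to the next while the structures stay put?

The setting, unless another is named: electronic energy, B3LYP-D3(BJ)/def2-SVP, the gas phase, with a barrier measured from the reactant at its lowest located minimum. Begin at the level of the optimisation. The climb to the saddle point comes out as a 39.4 kcal/mol barrier above the reactant at its lowest located minimum, in electronic energy at B3LYP-D3(BJ)/def2-SVP in the gas phase. The step also carries a reaction energy that comes to 35.0 kcal/mol between the separate, relaxed molecules of the two sides, in electronic energy at B3LYP-D3(BJ)/def2-SVP in the gas phase.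

Now keep those structures and take the first single point, ωB97M-V/def2-TZVP. The climb comes out as a 38.2 kcal/mol barrier above the reactant at its lowest located minimum, in electronic energy at ωB97M-V/def2-TZVP//B3LYP-D3(BJ)/def2-SVP in the gas phase. The two sides of the equation now stand at a reaction energy that comes to 25.1 kcal/mol between the separate, relaxed molecules of the two sides, in electronic energy at ωB97M-V/def2-TZVP//B3LYP-D3(BJ)/def2-SVP in the gas phase. Going from B3LYP-D3(BJ)/def2-SVP to ωB97M-V/def2-TZVP//B3LYP-D3(BJ)/def2-SVP, in electronic energy in the gas phase, lowers the barrier, counted from the reactant at its lowest located minimum, by 1.2 kcal/mol.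

The second single point uses ωB97X-D/6-311+G(d,p). Here the calculation has a 41.5 kcal/mol barrier above the reactant at its lowest located minimum, in electronic energy at ωB97X-D/6-311+G(d,p)//B3LYP-D3(BJ)/def2-SVP in the gas phase. For the two sides it has a reaction energy that comes to 29.4 kcal/mol between the separate, relaxed molecules of the two sides, in electronic energy at ωB97X-D/6-311+G(d,p)//B3LYP-D3(BJ)/def2-SVP in the gas phase. Going from B3LYP-D3(BJ)/def2-SVP to ωB97X-D/6-311+G(d,p)//B3LYP-D3(BJ)/def2-SVP, in electronic energy in the gas phase, raises the barrier, counted from the reactant at its lowest located minimum, by 2.1 kcal/mol.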